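Read as drawn, `COC(=O)[N-:8]/[N+:4](C)=[N:2]/C.C[CH:9]=[CH2:7]>>COC(=O)[N:8]1[N:4](C)[N:2](C)[CH2:7][C@@H:9]1C` brings together two partners. One partner, `C/[N:2]=[N+:4](\C)[N-:8]C(=O)OC`, holds a chain of three nitrogen atoms, N8, N4 and N2. N8 carries the formal negative charge and bears a methoxycarbonyl group through its carbonyl carbon. N4 carries the formal positive charge and bears a methyl group. N2 is joined to N4 by the drawn double bond and bears a methyl group of its own. In the other partner, `[CH2:7]=[CH:9]C`, the drawn double bond joins C7 and C9: C7 is a methylene end, and C9 bears a methyl group and one hydrogen. As drawn, from left to right, this step is a 1,3-dipolar cycloaddition of an azimine to an alkene. On the right stands `COC(=O)N1[C@@H](C)CN(C)N1C`, whose drawn ring has five members, three nitrogens and two carbons.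

Reading the two sides against each other, N2-C7 forms and N8-C9 forms, and each end of the nitrogen chain is thus tied to one end of the alkene. N2-N4 drops to a single bond, and C7-C9 drops to a single bond. N4 and N8 carry no formal charge in the drawn ring. The ester group stays on N8, and the methyl groups stay on N2, N4 and C9. The transition state of this path is exo, with the methyl group on C9 as the reference group.

What follows is electronic energy at B3LYP-D3(BJ)/def2-SVP in the gas phase wherever nothing else is named, with each barrier counted from the complex of the two partners, and the bond orders are of Wiberg's kind, in the IAO basis. The path runs in one stage. What do N2-C7 and N8-C9 look like at the middle of the stretch in which they change? At 50% of the stretch of the path in which the bonds change the electronic energy at B3LYP-D3(BJ)/def2-SVP in the gas phase is 12.3 kcal/mol above the complex of the two partners, with N2-C7 at 2.13 Å (bond order 0.38), N8-C9 at 2.17 Å (0.31). Where does the transition state lie? The transition state lies at 51% of the stretch of the path in which the bonds change. How high does it stand? The climb comes out as a barrier of 12.2 kcal/mol in electronic energy above the complex of the two partners at B3LYP-D3(BJ)/def2-SVP in the gas phase. Beside it stands a barrier of 17.5 kcal/mol in electronic energy above the complex of the two partners at ωB97M-V/def2-TZVP//B3LYP-D3(BJ)/def2-SVP in the gas phase. How far have the two new bonds come at that saddle point? The two forming bonds have made 37% of their change in bond order at the transition state, on average: by that measure (under 40% early, over 60% late) it is early; where it lies on the way, in per cent of the stretch, is another measure.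

The same pairs of atoms, N2 with C7 and N8 with C9, are then the ones to look at, and at 75% of the stretch of the path in which the bonds change the electronic energy at B3LYP-D3(BJ)/def2-SVP in the gas phase is 2.8 kcal/mol above the complex of the two partners, with N2-C7 at 1.79 Å (bond order 0.76), N8-C9 at 1.91 Å (0.63). The point at 75% of that stretch is not the path's end: its energy stands 35.5 kcal/mol above the minimum at the product end of the path. The step has a reaction energy in electronic energy between the minima at the two ends of the path at B3LYP-D3(BJ)/def2-SVP in the gas phase that comes to -32.7 kcal/mol.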